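Drawn: `CC/[N:3]=[C:2](\C)[CH-:9][N+:4]#[C:6]COC>>CC[n:3]1[c:2](C)[cH:9][n:4][c:6]1COC`. Notes to self, reading the structures: N3 carries the ethyl group and a double bond to C2; C2 carries a methyl group and links to C9; C9 carries one hydrogen and the formal negative charge; N4 carries the formal positive charge and a triple bond to C6; C6 carries the methoxymethyl group.

As drawn, from left to right, this step is a ring closure of a C-imidoyl nitrile ylide to an imidazole.

The open chain runs N3, C2, C9, N4, C6, and its two ends have to meet. One bond forms, C6-N3, and the drawing breaks none. The product `CC[n:3]1[c:2](C)[cH:9][n:4][c:6]1COC` holds a five-membered ring, with the ethyl group on N3, the methyl group on C2 and the methoxymethyl group on C6.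

Notation before the questions: by bond order is meant the Wiberg bond order in the IAO basis, by charge the IAO charge, at B3LYP-D3(BJ)/def2-SVP.

So, what to ask? How far apart are C6 and N3 at the saddle point? How much of the new bond exists there? Where do C2-N3, C9-C2 and C6-N4 stand by then, given that each is drawn differently at the two ends? Does charge pass between the two closing atoms? How high is the climb, and where does the step end?

The optimised transition state has C6-N3 measuring 2.61 Å at the transition state, and the new bond ends up with C6-N3 measuring 1.38 Å at the product end of the path. At the saddle point the calculation has a bond order of 0.17 for C6-N3 at the transition state, and C6-N3 has covered 9% of the way to its product bond order. Along the chain, the same structure has a bond order of 1.70 for C2-N3, a bond order of 1.15 for C9-C2 and a bond order of 2.05 for C6-N4. This is an early transition state.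

Now the charge question. On C6 the path shows a charge of -0.01 e on C6 at the reactant end of the path and then a charge of 0.05 e on C6 at the transition state. N3 has a charge of -0.34 e on N3 at the reactant end of the path and then a charge of -0.34 e on N3 at the transition state.

Now the height. Here the level is ωB97M-V/def2-TZVP//B3LYP-D3(BJ)/def2-SVP in the gas phase, energies are told in enthalpy and a barrier is measured from the reactant at its lowest located minimum, save where something else is named. In the calculation, the barrier in enthalpy above the reactant at its lowest located minimum in the gas phase, always with the saddle point and the minima on both sides as optimised at B3LYP-D3(BJ)/def2-SVP, comes to 1.3 kcal/mol at B3LYP-D3(BJ)/def2-SVP, 1.6 kcal/mol at M06-2X/6-311+G(d,p), 1.7 kcal/mol at M06-2X/6-31G(d), 1.1 kcal/mol at ωB97X-D/def2-TZVP and 0.5 kcal/mol at ωB97M-V/def2-TZVP.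

And once a continuum medium surrounds the molecule? The barrier, counted from the reactant at its lowest located minimum, moves by 0.7 kcal/mol on the way from the gas phase into the SMD (solvation model based on density) continuum model of acetonitrile, at B3LYP-D3(BJ)/def2-SVP, in electronic energy: the two values count as about the same.

The step ends with a -64.7 kcal/mol reaction energy in enthalpy between the reactant and the product, each at its lowest located minimum at ωB97M-V/def2-TZVP//B3LYP-D3(BJ)/def2-SVP in the gas phase.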